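How high is the barrier when a methyl radical adds to this ring, and how long is the forming bond at the transition state?

Let us begin with what the forecaster had. The forecaster could see the structures and the bonds that change, but it could see no number from the calculation. The step as drawn is this: `c1(=O)c2c(sc(N3CCN(C(=O)CCC)CC3)n1)[c:3]([cH:7][c:5](c2)C(F)(F)F)[N+]([O-])=O.[CH3:8]>>[CH3:8][C@@H:7]1[C:5](C(F)(F)F)=Cc2c(=O)nc(sc2[C:3]1[N+](=O)[O-])N1CCN(C(=O)CCC)CC1`. In kind, the step is an addition of a small carbon radical to a ring carbon of a six-membered aromatic ring.

Look at the drawing with me. In the substrate, C7 carries a hydrogen and is bonded to C3, which bears the nitro group, and to C5, which bears the trifluoromethyl group. The carbon of the methyl radical is C8, and C7-C8 is the new bond. In the product, C7-C3 and C5-C7 are drawn as single bonds.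

Now follow the forecaster's reasoning. The forecaster reasoned that no bond would break, so the main cost should be the partial loss of the ring's aromatic character. It expected the new carbon-carbon sigma bond to offset that cost. It reasoned that spin on C3 should be well stabilised by the nitro group. The forecaster judged that the mildly nucleophilic radical should react with this electron-poor arene more easily than with benzene. Polar charge transfer from the radical to the ring should help at the transition state. The forecaster expected the electronic barrier to sit somewhat below that of plain benzene. Joining two molecules should cost translational and rotational entropy, and the forecaster reasoned that this loss would put the free energy barrier above the electronic one. The step should be clearly exothermic, so the transition state should be early and the forming bond long. The forecaster reasoned that the activation of this ring would stretch C7-C8 slightly beyond the usual value for methyl additions to aromatic rings.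

Now let us turn to the calculation. Behind both energies and geometries stands a neural network potential named OrbMol v2. As for the energies, gas-phase free energy (low modes treated after Grimme, 1 atm and 298 K) is meant, counted from the separate molecules.

This addition faces a 15.6 kcal/mol barrier. The blind guess of 15.5 kcal/mol for the barrier proved 0.1 kcal/mol too low. The step as a whole comes with a reaction energy that comes to -7.7 kcal/mol between the separate, relaxed molecules of both sides. The path began from a single initial conformer.

The ring bonds around the new centre deserve a look too. The calculation yields a C7-C3 length of 1.38 Å at the path's start and a C5-C7 distance of 1.38 Å at the path's start. Next comes a C7-C3 distance of 1.40 Å in the transition state, with C5-C7 at 1.40 Å at the saddle point. Then come a C7-C3 distance of 1.49 Å at the path's product end and a C5-C7 distance of 1.49 Å at the end of the path.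

That leaves the new bond, the second thing you asked about. The optimised structures give C7-C8 measuring 1.55 Å at the product end. Beside it stands a C7-C8 distance of 2.26 Å at the transition state. The guess of 2.30 Å for C7-C8 lay 0.04 Å too long. The potential approximates ωB97M-V with def2-TZVPD. To match DFT on steps of this kind, the energy of the separated reactants was raised by four tenths of a kcal/mol.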